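`C1CCC([CH2:8]/[CH:10]=[CH:2]\[CH:9]=[CH:5]/[CH:1]=[CH2:6])C1>>C1CCC(/[CH:8]=[CH:10]/[CH:2]=[CH:9]\[CH:5]=[CH:1]/[CH3:6])C1`

`Fc1ccc([CH2:8]/[CH:10]=[CH:2]\[CH:9]=[CH:5]/[CH:1]=[CH2:6])cc1>>Fc1ccc(/[CH:8]=[CH:10]/[CH:2]=[CH:9]\[CH:5]=[CH:1]/[CH3:6])cc1`

Taken from left to right as drawn, the one reaction is a [1,7]-sigmatropic hydrogen shift and so is the other.

Same in both reactions: a seven-carbon chain, running C8, C10, C2, C9, C5, C1, C6, with the varied group on the end carbon C8. Left-hand side, for the cyclopentyl member and the 4-fluorophenyl member alike: C8 is a saturated carbon carrying H8, and C6 is a terminal methylene. Right-hand side: C6 is a methyl end carrying the former H8, and C8 is a doubly bonded carbon with one hydrogen. New on the right-hand side: H8-C6, which forms, and C8-C10, C2-C9 and C5-C1, each of which rises to a double bond. Gone from the left-hand side: H8-C8, which breaks, and the double bonds C10-C2, C9-C5 and C1-C6, each of which drops to a single bond.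

The one change between members is the group on C8: cyclopentyl in the cyclopentyl member, 4-fluorophenyl in the 4-fluorophenyl member. On both sides of each reaction that group sits directly on C8, an atom whose bonds change. The cyclopentyl group is a saturated five-membered carbon ring. The 4-fluorophenyl group is a six-membered carbon ring, and its fluorine stands further off, on the ring carbon opposite the attachment point.

The structures of reactants and products were optimised once, at B3LYP-D3(BJ)/def2-SVP, and both levels use them; for both members the reaction energy is taken between the reactant and the product, each at its lowest located minimum, right-hand side less left-hand side; two reaction energies within 1.0 kcal/mol of each other are too close to call; otherwise the more negative one is named as the lower; gas phase and electronic energy are common to the four reaction energies.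

Taken at B3LYP/def2-SVP, the reaction energy is -4.7 kcal/mol in the cyclopentyl member's case and -8.7 kcal/mol in the 4-fluorophenyl member's: a difference of 4.0 kcal/mol, and the 4-fluorophenyl member lies lower.

At B3LYP-D3(BJ)/def2-SVP the cyclopentyl member shows a reaction energy of -3.3 kcal/mol, the 4-fluorophenyl member one of -7.8 kcal/mol; the two differ by 4.5 kcal/mol, with the 4-fluorophenyl member the lower.

The 4-fluorophenyl member's reaction energy less the cyclopentyl member's equals the energy of an exchange on paper, in which the 4-fluorophenyl member's reaction runs forwards and the cyclopentyl member's backwards.

Putting B3LYP-D3(BJ)/def2-SVP in place of B3LYP/def2-SVP shifts the cyclopentyl member's reaction energy by +1.4 kcal/mol and the 4-fluorophenyl member's by +0.9 kcal/mol; the difference between the two changes by 0.5 kcal/mol, from -4.0 kcal/mol to -4.5 kcal/mol.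

Within the class (164 counted pairs from 66 reactions), one reaction energy shifts by 1.1 kcal/mol and a pair's difference by 0.3 kcal/mol (median sizes); in eight pairs out of ten the difference changes by 0.7 kcal/mol at most; of 92 pairs with a lower member at B3LYP/def2-SVP, that member is still the lower at B3LYP-D3(BJ)/def2-SVP in 82, the other one in none, and the call is too close in 10; this pair is part of that count.

On a further pair from this class, take the difference at B3LYP-D3(BJ)/def2-SVP to be its value at B3LYP/def2-SVP: within 0.7 kcal/mol of that value eight times out of ten; the ranking is kept in 82 of 92 ranked pairs; the 0.3 kcal/mol of a difference compares with 1.1 kcal/mol for a reaction energy on its own: at least double; the 0.7 kcal/mol reflects how the differences scatter, not how accurate either level is.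

Held against that rule, this pair's difference changes by 0.5 kcal/mol, within the rule's 0.7 kcal/mol; at B3LYP/def2-SVP as at B3LYP-D3(BJ)/def2-SVP, the lower reaction energy belongs to the 4-fluorophenyl member.

How often such an estimate holds was counted on some computed cases of the class; for further cases it may hold less often.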